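How close can a forecast come to this step from the structures alone?

Let us take it slowly, beginning with what the forecaster had in hand. The forecaster could see the two structures, the bonds that change, the level of theory and the medium, and it could see no number from the calculation. The step as drawn is `C[C:4]1=[CH:8][CH:6]=[CH:2]CC1.O=[N+]([O-])[C:3]#[C:5]C(F)(F)F>>C[C@:4]12CC[C@H:2]([CH:6]=[CH:8]1)[C:3]([N+](=O)[O-])=[C:5]2C(F)(F)F`. As drawn, from left to right, this step is a Diels-Alder reaction with an alkyne as the dienophile. Partner A is `C[C:4]1=[CH:8][CH:6]=[CH:2]CC1`, which bears C2, C4, C6 and C8, and partner B is `O=[N+]([O-])[C:3]#[C:5]C(F)(F)F`, which bears C3 and C5.

Read the drawing with me before any reasoning starts. Partner A is a six-membered ring with double bonds at C4-C8 and C6-C2, joined through the single bond C8-C6, and a methyl group stands on C4. The remaining two ring atoms are methylene carbons. Partner B is a short chain built around the triple bond C5-C3, with a nitro group on C3 and a trifluoromethyl group on C5. Two bonds form, C4-C5 and C2-C3. On the right of the arrow, C8-C6 rises to a double bond, C4-C8 and C6-C2 drop to single bonds, and C5-C3 drops to a double bond. The product is bridged: C4 and C2 are linked by three separate two-carbon bridges, one through C5 and C3, one through C8 and C6, and one through the methylene carbons.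

Now follow the forecaster's reasoning. The forecaster reasoned that the ring locked the diene in its reactive shape and that no conformational penalty would be paid. It thought the methyl group would make C4 electron-rich, which is probably mistaken, since a methyl there pushes π density toward C8 and the far end of the diene, C2. The forecaster judged the alkyne extremely electron-poor with its nitro and trifluoromethyl groups. It concluded that the electronic gap between the partners should be small. The forecaster inferred its value for the barrier from the strongly activated alkyne and the preorganised diene.

The two lengths came from an argument about charge. The forecaster argued that forming C4-C5 would place developing negative charge on C3, where the nitro group could delocalize it. It reasoned that positive character would spread along the diene toward C2. To the forecaster, the opposite arrangement would be poorer, with negative charge on the carbon bearing the trifluoromethyl group. It concluded that C4-C5 should be clearly shorter at the transition state and that C2-C3 should stay stretched. The forecaster also expected long forming bonds and an alkyne little changed from its starting geometry, and it expected an early transition state.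

Now we turn to the calculation, and one convention applies from here on: unless the sentence names something else, read every energy as electronic energy at ωB97M-V/def2-TZVP on geometries from B3LYP-D3(BJ)/def2-SVP in the gas phase and every barrier as measured from the separated molecules. Between the two sides of the reaction stands a -72.8 kcal/mol reaction energy in electronic energy between the separate, relaxed molecules of the two sides at ωB97M-V/def2-TZVP//B3LYP-D3(BJ)/def2-SVP in the gas phase. The transition state on the way there carries a barrier that comes to 6.8 kcal/mol in electronic energy above the separated molecules at ωB97M-V/def2-TZVP//B3LYP-D3(BJ)/def2-SVP in the gas phase. The blind forecast of 13.0 kcal/mol for the barrier in electronic energy above the separated molecules at ωB97M-V/def2-TZVP//B3LYP-D3(BJ)/def2-SVP in the gas phase came out 6.2 kcal/mol too high.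

Next comes the shape of the path. The path runs in one stage, and the saddle point has a single imaginary frequency of 276i cm-1.

Take the new bond at the methyl-bearing carbon. The optimised structure has a C4-C5 distance of 2.54 Å at the transition state. The forecast of 2.15 Å for C4-C5 came out 0.39 Å too short.

Then take the new bond at the other end of the diene, where the structure shows a C2-C3 distance of 2.29 Å. The forecast of 2.55 Å for C2-C3 came out 0.26 Å too long.

Set the two side by side: C4-C5 at the transition state, 2.54 Å, is longer than C2-C3, 2.29 Å. For scale, the same two bonds show a C4-C5 distance of 1.54 Å at the product end of the path and a C2-C3 distance of 1.51 Å.

Look next at the motion across the saddle point. C4-C5 makes up 28% of the stretching of the two forming bonds in the imaginary mode, and C2-C3 makes up 72% of the stretching of the two forming bonds in the imaginary mode.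

Last come the bonds themselves, where charges are IAO charges and bond orders are Wiberg bond orders in the IAO basis, at B3LYP-D3(BJ)/def2-SVP. The atoms of the diene show a bond order of 1.29 for C8-C6 at the transition state, a bond order of 1.54 for C4-C8 and a bond order of 1.55 for C6-C2. Across the alkyne stands a bond order of 2.42 for C5-C3. The new bonds show a bond order of 0.18 for C4-C5 and a bond order of 0.24 for C2-C3. Counted as progress, C4-C5 stands at 19% of its change in bond order, and C2-C3 stands at 23% of its change in bond order. The two forming bonds have made 21% of their change in bond order on average. The blind forecast that the transition state would be early holds: the transition state is early.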